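Which bonds are new and which are gone, and between which labelled atoms, in the step `C[C:3]#[C:9][CH2:4][B:5]1OCCO1.C1CC1[CH:6]=[O:8]>>C[C:3](=[C:9]=[CH2:4])[C@H:6](C1CC1)[O:8][B:5]1OCCO1`?

In the alkyne `C[C:3]#[C:9][CH2:4][B:5]1OCCO1`, C3 carries a methyl group and is triply bonded to C9, while C4 is a methylene carbon that links C9 to B5. The dioxaborolane ring has five members: one boron, two oxygens and two carbons. In the aldehyde `[O:8]=[CH:6]C1CC1`, C6 bears a hydrogen and a cyclopropyl group and is double-bonded to O8. As drawn, from left to right, this step is a propargylboration of an aldehyde, in which the far end of the triple bond takes the carbonyl carbon over a ring of six. The product `[CH2:4]=[C:9]=[C:3](C)[C@@H:6]([O:8][B:5]1OCCO1)C1CC1` is an allene joined through oxygen to the boron ring. On the product side, C3-C6 and B5-O8 are new bonds and C4-B5 is lost, as boron passes from C4 to O8. The bond C3-C9, triple in the alkyne, is drawn double in the allene. C9-C4 rises to a double bond, and O8-C6 drops to a single bond. C9 is the central allene carbon and C4 its methylene end, and C3 bears the methyl group and C6. The four groups on C6 differ, and C6 is drawn as a stereocentre of one configuration. B5 is bonded to three oxygens: O8 and the two of its ring.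

The two levels differ in how the energy is computed, not in the structures: the geometries are those of B3LYP-D3(BJ)/def2-SVP; all energies are electronic energies in the gas phase; reaction energies are differences between the separate, relaxed molecules of the two sides. At M06-2X/def2-TZVP this step's reaction energy is -38.5 kcal/mol; at ωB97M-V/def2-TZVP it is -37.8 kcal/mol: a shift of +0.7 kcal/mol. Within the class, over 48 counted steps, shifts run from +1.3 kcal/mol to +2.3 kcal/mol in eight cases of ten, with a median of +1.8 kcal/mol; this step is among those counted and lies under that span. For a further step of this class, the estimate of the reaction energy at ωB97M-V/def2-TZVP is the value at M06-2X/def2-TZVP plus 1.8 kcal/mol, allowing 0.5 kcal/mol, as far as that span reaches from the median; it is the shift's spread that the margin measures: how near either level comes to the true value is another matter. On this step: -38.5 kcal/mol plus 1.8 kcal/mol gives -36.7 kcal/mol; the value computed at ωB97M-V/def2-TZVP is -37.8 kcal/mol; the two values lie 1.1 kcal/mol apart, outside the margin; without the median shift the two values lie 0.7 kcal/mol apart: on this step the rule widens the gap.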